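Read from the drawing, the reacting atoms of `Fc1ccc(/[CH:3]=[CH:2]/[CH2:4][B:8](F)F)cc1>>Fc1ccc([C@H:3]([B:8](F)F)[CH:2]=[CH2:4])cc1` carry a para-fluorophenyl ring on C3 and, on the boron atom B8, two fluorines. The step drawn here, read from left to right, is a 1,3-borotropic shift of an allylboron compound.

What is the molecule on the left? It is an open chain of three carbons with boron at one end. B8 is bonded to C4, a methylene carbon, and C4 is bonded to C2. C2 and C3 share a trans double bond, and each of them bears one hydrogen. The ring is joined directly to this double bond.

What is the molecule on the right? Here B8 is bonded to C3, whose four partners are hydrogen, the ring, boron and C2. C3 is a stereocentre, drawn as one enantiomer. It stands between the ring and the double bond, which joins C2, bearing one hydrogen, to C4, a methylene end.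

How are the two sides related? They are constitutional isomers, each neutral as drawn.

Which bonds differ between them? B8-C3 forms and B8-C4 breaks. C2-C3 drops to a single bond, and C4-C2 rises to a double bond.

Each reaction energy is taken between the reactant and the product, each at its lowest located minimum; one set of geometries, optimised at B3LYP-D3(BJ)/def2-SVP, serves both levels; electronic energies in the gas phase are used throughout. This step's reaction energy reads 8.2 kcal/mol at B3LYP/def2-SVP and 6.6 kcal/mol at B3LYP-D3(BJ)/def2-SVP, a shift of -1.6 kcal/mol. Over 211 counted steps of this class, the shift has a median of -1.9 kcal/mol, eight of ten from -2.9 kcal/mol to -0.8 kcal/mol; this step is among those counted and lies inside that span. Given a further step of the class, take 1.9 kcal/mol off the value at B3LYP/def2-SVP, and the result estimates that step's reaction energy at B3LYP-D3(BJ)/def2-SVP, usually to within 1.1 kcal/mol, as far as that span reaches from the median; what the margin covers is the shift's spread among the counted steps, not the error of either level. This step by the rule: 8.2 kcal/mol less 1.9 kcal/mol comes to 6.3 kcal/mol, where B3LYP-D3(BJ)/def2-SVP gives 6.6 kcal/mol; the difference, 0.3 kcal/mol, is inside the margin.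

How often such an estimate holds was counted on some computed cases of the class; for further cases it may hold less often.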